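`O=c1o[cH:9][cH:8][cH:5][c:2]1Cl.[CH:3]#[CH:1]>>O=C1O[C@@H:9]2[CH:8]=[CH:5][C@@:2]1(Cl)[CH:3]=[CH:1]2`

`O=c1o[cH:9][cH:8][cH:5][c:2]1Cl.FC(F)[C:3]#[CH:1]>>O=C1O[C@H:9]2[CH:8]=[CH:5][C@:2]1(Cl)[C:3](C(F)F)=[CH:1]2`

The two reactions drawn here belong to one class: read from left to right, each is a Diels-Alder reaction of a 2-pyrone with an alkyne.

The pyrone is the same molecule in the hydrogen member and the difluoromethyl member: a six-membered ring of five carbons and one oxygen, with a carbonyl carbon next to the ring oxygen and a chlorine atom on the carbon beyond it. That chlorine-bearing carbon is C2; from it the ring runs on through C5 and C8 to C9, which is bonded to the ring oxygen. The alkyne contributes C3 and C1, joined by a triple bond. In both members two bonds form, C2-C3 and C9-C1, and no bond breaks. C2-C5 and C8-C9 each drop to a single bond, C5-C8 rises to a double bond, and C3-C1 stands as a double bond in the product. One group differs. In the hydrogen member C3 carries a hydrogen atom, and the alkyne is acetylene; in the difluoromethyl member C3 carries a difluoromethyl group, which places the changed group directly on an atom that gains a bond. C1 bears a hydrogen atom in both. Each product is a bridged bicycle with C2 and C9 as bridgeheads, linked by three bridges: C5-C8, C3-C1, and the lactone bridge of carbonyl carbon and ring oxygen. C2 keeps its chlorine.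

Gaps of 1.0 kcal/mol or less are left uncalled; one set of geometries, from B3LYP-D3(BJ)/def2-SVP, serves both levels; all barriers here are electronic energies in the gas phase; both members' barriers are counted from the separated molecules.

At B3LYP-D3(BJ)/def2-SVP, the hydrogen member has a barrier of 17.9 kcal/mol and the difluoromethyl member one of 16.1 kcal/mol; the difluoromethyl member's is the lower by 1.8 kcal/mol.

For the hydrogen member the barrier at ωB97M-V/def2-TZVP is 21.9 kcal/mol, for the difluoromethyl member it is 20.9 kcal/mol; the gap, 1.0 kcal/mol, is too close to call.

The barriers move by +4.0 kcal/mol for the hydrogen member and by +4.8 kcal/mol for the difluoromethyl member between B3LYP-D3(BJ)/def2-SVP and ωB97M-V/def2-TZVP; the gap between the two, counted as the difluoromethyl member's barrier less the hydrogen member's, changes from -1.8 kcal/mol to -1.0 kcal/mol, by 0.8 kcal/mol.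

With 533 pairs of 315 reactions of this class counted, a barrier's move has a median size of 4.6 kcal/mol, a gap's move one of 0.6 kcal/mol, and eight of ten gaps move by no more than 1.4 kcal/mol; among the 344 pairs with a called gap at B3LYP-D3(BJ)/def2-SVP the order is the same at ωB97M-V/def2-TZVP for 251, the other way round for 14 and too close to call for 79; the count takes in this pair too.

Should a further pair of this class come up, the gap at ωB97M-V/def2-TZVP is estimated as the gap at B3LYP-D3(BJ)/def2-SVP, plus or minus 1.4 kcal/mol in eight cases of ten; a single barrier is another matter: its median move, 4.6 kcal/mol, is at least twice the gap's, 0.6 kcal/mol; the 1.4 kcal/mol comes from the spread of the gaps' moves and says nothing of the error of either level.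

This pair's gap moves by 0.8 kcal/mol, within the allowance of 1.4 kcal/mol; and the order that is called at B3LYP-D3(BJ)/def2-SVP cannot be called at ωB97M-V/def2-TZVP.

How often such an estimate holds was counted on some computed cases of the class; for further cases it may hold less often.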